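The question is how the step `O=[N+]([O-])c1ccc([C:2]#[N+:7][CH2-:9])cc1.FC(F)(F)[C:3]#[N:8]>>O=[N+]([O-])c1ccc([C:2]2=[N:7][CH2:9][N:8]=[C:3]2C(F)(F)F)cc1` runs, where its transition state lies and how high its barrier stands.

Start with the atoms that react and the groups on them. In the left-hand molecule, C2 carries a benzene ring, and that ring bears a nitro group in the para position. C2 is joined by a triple bond to N7, which has a formal positive charge. N7 is joined by a single bond to C9, a methylene end with a formal negative charge. In the right-hand molecule, C3 carries the trifluoromethyl group and is joined by a triple bond to N8, the nitrile nitrogen, which bears no group of its own.

The product as drawn holds a five-membered ring. Going round it, the atoms are C2, N7, C9, N8 and C3, with C3 joined back to C2. The benzene ring stays on C2 and the trifluoromethyl group stays on C3. C2 is now double-bonded to N7, and the formal charges on N7 and C9 are gone from the drawing. Two bonds form: C2-C3 and C9-N8. C3-N8 is drawn triple on the left and double on the right.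

As drawn, from left to right, this step is a 1,3-dipolar cycloaddition of a nitrile ylide to a nitrile.

Three matters are open: where the transition state lies, how high it stands, and how far the two forming bonds have changed there. Two definitions come in for the path.

What follows is electronic energy at B3LYP-D3(BJ)/def2-SVP in the gas phase wherever nothing else is named, with each barrier counted from the complex of the two partners. By bond order is meant the Wiberg bond order in the IAO basis, by charge the IAO charge.

The atoms to watch are C2 and C3, and C9 and N8. 1% into the stretch of the path in which the bonds change, the electronic energy at B3LYP-D3(BJ)/def2-SVP in the gas phase stands at 1.0 kcal/mol above the complex of the two partners; C2-C3 is 2.52 Å long (bond order 0.11), C9-N8 is 2.86 Å long (0.06).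

Where does the transition state lie? The transition state lies at 30% of the stretch of the path in which the bonds change.

How high does the path stand there? The path has a barrier in electronic energy above the complex of the two partners at B3LYP-D3(BJ)/def2-SVP in the gas phase that comes to 2.5 kcal/mol. Beside it stands a barrier in electronic energy above the complex of the two partners at ωB97M-V/def2-TZVP//B3LYP-D3(BJ)/def2-SVP in the gas phase that comes to 3.7 kcal/mol.

How far have the two forming bonds changed at the transition state? The two forming bonds have made 18% of their change in bond order at the transition state, on average: by that measure (under 40% early, over 60% late) it is early; where it lies on the way, in per cent of the stretch, is another measure.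

Turn again to C2-C3 and C9-N8. 97% into the stretch of the path in which the bonds change, the electronic energy at B3LYP-D3(BJ)/def2-SVP in the gas phase stands at 51.0 kcal/mol below the complex of the two partners; C2-C3 is 1.60 Å long (bond order 0.97), C9-N8 is 1.55 Å long (0.95).

The point at 97% of that stretch is not the path's end: its energy stands 12.0 kcal/mol above the minimum at the product end of the path. The calculation finds a -63.0 kcal/mol reaction energy in electronic energy between the minima at the two ends of the path at B3LYP-D3(BJ)/def2-SVP in the gas phase.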